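The reaction as drawn is `FC(F)[CH2:1][OH:3].C1CC[C:5](=[O:7])C1>>FC(F)[CH:1]=[O:3].C1CC[CH:5]([OH:7])C1`. As drawn, from left to right, this step is an uncatalysed transfer of two hydrogens from an alcohol to a carbonyl group.

Start at the alcohol, `[OH:3][CH2:1]C(F)F`. Its reacting carbon, C1, is a methylene carbon. It carries the hydroxyl oxygen O3 and two hydrogens, of which H1 is the one that moves. Its one carbon neighbour bears two fluorines and a hydrogen. O3 has two neighbours, C1 and H3. The partner, `[O:7]=[C:5]1CCCC1`, is a ketone with five carbons in its ring. Its reacting carbon, C5, is itself a ring member, with a ring methylene on either side and O7 doubly bonded to it. O7 stands outside the ring and is the one atom in this molecule that is not carbon or hydrogen. Neither molecule carries a formal charge.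

Two hydrogens change partners, and each goes to a different atom of the carbonyl group. H1 passes from carbon to carbon: H1-C1 breaks and H1-C5 forms. H3 passes from oxygen to oxygen: O3-H3 breaks and H3-O7 forms. The heavy-atom skeleton of each molecule stays as drawn, with no bond between heavy atoms made or lost and no bond made between the two carbon frameworks. What changes between heavy atoms is bond order: C1-O3 rises to a double bond, and C5-O7 drops to a single bond.

The products are the aldehyde `[O:3]=[CH:1]C(F)F` and the ring alcohol `[OH:7][CH:5]1CCCC1`. C1 now bears a double bond to O3 and keeps one hydrogen. C5 now bears the former H1 and a hydroxyl group made of O7 and the former H3, in the same five-membered ring.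

Counted from the separated molecules; in this class two molecules meet at the saddle point; all at B3LYP-D3(BJ)/def2-SVP, geometries and harmonic frequencies too, as ideal gases at 298.15 K and 1 atm each. The Gibbs free energy of activation is the electronic barrier plus the changes in zero-point energy and thermal enthalpy, plus the entropy term, which is minus the temperature times the change in entropy. 25.0 kcal/mol in electronic energy, 34.4 kcal/mol in free energy: a correction of +9.4 kcal/mol. Two molecules become one unit at the saddle point, so free motion turns into vibration: the entropy term alone comes to +12.6 kcal/mol. Over 91 counted reactions of the class: a median of +9.7 kcal/mol, +8.9 kcal/mol to +10.4 kcal/mol for four in five; here it lies inside that range. A margin of 0.8 kcal/mol around the electronic barrier plus 9.7 kcal/mol took in at least four in five of these reactions: keep it for a further reaction. Here: 25.0 kcal/mol plus 9.7 kcal/mol makes 34.7 kcal/mol, against 34.4 kcal/mol computed: 0.3 kcal/mol apart, inside the margin. With the geometries unchanged, a better level, ωB97M-V/def2-TZVP, gives this step an electronic barrier of 35.4 kcal/mol.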